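A: The forecaster thought first of a shift of the formyl group, given `C=[C:1]([CH:7]=O)/[CH:4]=[C:2](/N)O>>C=[C:1]=[CH:4][C@@:2](N)(O)[CH:7]=O`. It pictured C7 held between both termini at the transition state.

B: Let me read the drawing for myself. In the reactant `C=[C:1]([CH:7]=O)/[CH:4]=[C:2](/N)O` the formyl carbon C7 is bonded to C1. In the product `C=[C:1]=[CH:4][C@@:2](N)(O)[CH:7]=O` it is bonded to C2, the carbon that carries the amino and hydroxyl groups. C2-C7 forms and C1-C7 breaks. C1-C4 rises to a double bond, and C2-C4 drops to a single bond. The reacting atoms C1, C4, C2 and C7 make a ring of four atoms at the saddle point. What did the forecaster make of the two sides?

A: The forecaster reasoned that the reactant should be strongly stabilised by conjugation between the formyl group, the diene and the amino and hydroxyl groups. It thought that the product would give all of that up. The forecaster concluded that the product should lie above the reactant, and that the transition state should therefore look like the product. It expected the breaking bond to be stretched already, and it expected the forming bond to be the shorter of the two.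

B: And the height of the barrier?

A: The forecaster mistook C2 for the enamine's nucleophilic terminus, which is really C4, and so argued that the formyl carbon would be drawn to C2 and that this should ease the shift. It held that a migration of carbon through such a bridge would still carry a cost of its own, and that the energy of the product would add to it.

B: Now the geometry of the saddle point.

A: The calculation gives 1.87 Å for C2-C7 and 1.89 Å for C1-C7 at the transition state. A word on terms: by bond order is meant the Wiberg bond order in the IAO basis, by charge the IAO charge, at B3LYP-D3(BJ)/def2-SVP on the data set's geometries. The calculation then gives a bond order of 0.47 for C2-C7 at the transition state and a bond order of 0.47 for C1-C7.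

B: How far has each bond come?

A: On each share of the change: C2-C7 has made 50% of its change in bond order, and C1-C7 has made 55% of its change in bond order. For the pair, the two forming and breaking bonds have made 53% of their change in bond order on average.

B: And the two bonds of the carbon chain?

A: The calculation gives a bond order of 1.27 for C1-C4 and a bond order of 1.13 for C2-C4.

B: Then the energies. State the convention.

A: Here energies are given in electronic energy at B3LYP-D3/TZVP in the gas phase, unless something else is named, and a barrier is counted from the reactant as the data set optimised it on its own. The energies are the RGD1 data set's own, at B3LYP-D3/TZVP; the set assigned the saddle point to this reaction with a trained classifier and reports no path followed from it at a DFT level; bond orders and charges are ours, at B3LYP-D3(BJ)/def2-SVP on the data set's geometries. The calculation gives a barrier of 79.5 kcal/mol in electronic energy at B3LYP-D3/TZVP in the gas phase (above the reactant as the data set optimised it on its own).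

B: And between the two sides?

A: The calculation gives a reaction energy of 24.9 kcal/mol in electronic energy at B3LYP-D3/TZVP in the gas phase (between the molecules of the two sides, each as the data set optimised it on its own). For the way back it gives a 54.6 kcal/mol reverse barrier in electronic energy at B3LYP-D3/TZVP in the gas phase (above the product as the data set optimised it on its own).

B: Take the guesses one at a time. The barrier?

A: On the barrier: the blind forecast of 46.0 kcal/mol for the barrier in electronic energy at B3LYP-D3/TZVP in the gas phase (above the reactant as the data set optimised it on its own) came out 33.5 kcal/mol too low.

B: The position of the transition state?

A: On that point, the blind forecast that the transition state would be late does not hold: the transition state is central.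

B: The forming bond?

A: For its length, the blind forecast of 2.05 Å for C2-C7 at the transition state came out 0.18 Å too long.

B: And the breaking bond?

A: For that length, the forecast of 2.20 Å for C1-C7 came out 0.31 Å too long.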